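In `C[C:8](C)=[CH:1]C(F)F`, C8 carries two methyl groups, and C1, at the other end of the carbon-carbon double bond, carries one hydrogen and a difluoromethyl group. The two fluorine atoms stand on the carbon next to C1, on a group that keeps its bonds throughout. In `[CH2:2]=[S+:5][O-:3]`, C2 is a methylene end with two hydrogens, doubly bonded to S5, and S5 in turn holds O3. The formal charges lie on this chain of three atoms: plus on S5, minus on O3.

Which atoms of the two molecules become joined? The product `C[C:8]1(C)[O:3][S:5][CH2:2][C@@H:1]1C(F)F` settles that by its connections: C2 is bonded to C1, and O3 is bonded to C8. The methylene end thus meets the carbon with the difluoromethyl group, and the oxygen meets the carbon with the two methyl groups. The product holds a ring of five atoms, which runs C8, O3, S5, C2, C1 and back to C8.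

What becomes of the bonds already present? C2-S5 drops to a single bond. C1-C8 drops to a single bond as well. S5-O3 is drawn as a single bond on both sides of the arrow, and the product bears no formal charge. C1 is now a stereocentre, with its hydrogen, the difluoromethyl group, C2 and C8 around it, and the product is drawn with one configuration there.

How many steps does this take? One: C2-C1 and O3-C8 form in the same step, across a single saddle point. At that transition state the reacting atoms form a ring of five atoms, and its shape is endo.

How high is the barrier of this step?

Energies are electronic, at B3LYP-D3(BJ)/def2-SVP; the barrier is counted from the complex of the two partners; each number in a solvent rests on single points at the gas-phase geometries and is set against the gas phase; 0.5 kcal/mol or less counts as about the same.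

For this ring closure the calculation finds a barrier of 15.3 kcal/mol in the gas phase.

With the conductor-like model, acetonitrile lowers the barrier by 0.6 kcal/mol; toluene lowers it by 0.3 kcal/mol: the second counts as about the same as in the gas phase.

With SMD, acetonitrile lowers the barrier by 1.7 kcal/mol; toluene lowers it by 1.2 kcal/mol.

The two continuum models part most for acetonitrile: SMD gives a barrier 1.1 kcal/mol lower than the conductor-like model.

The charges are IAO charges.

The labelled atoms are C2, S5 and O3 of `[CH2:2]=[S+:5][O-:3]` and C1 and C8 of `C[C:8](C)=[CH:1]C(F)F`; at them C2-C1 and O3-C8 form, C2-S5 drops to a single bond, and C1-C8 drops to a single bond.

At the transition state the labelled atoms bear 0.34 e less charge, signs aside, than at the reactant end of the path.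

In every 100 steps computed alike whose labelled atoms bear over 0.10 e less charge, signs aside, at the transition state, acetonitrile in the conductor-like model lowers the barrier in 30, raises it in 35 and leaves it about the same in 35: this step belongs to the 30 with the lower barrier; in SMD acetonitrile lowers this step's barrier.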